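`Cc1cc[cH:8][nH:9]1`

Question: how high is the barrier for moving H8 from C8 to N9 in `Cc1cc[cH:8][nH:9]1`, and how does that number move when the level of theory is changed?

Two bonds carry the step: C8-H8 breaks and N9-H8 forms. In the labelled reactant `Cc1cc[cH:8][nH:9]1`, C8 is the ring carbon next to the ring nitrogen N9, and it bears H8. N9 already holds one hydrogen of its own. The hydrogen passes between two atoms that are direct neighbours in the five-membered ring. In the product `CC1=CC=[C-:8][NH2+:9]1`, N9 carries two hydrogens and a formal positive charge, while C8 has no hydrogen and a formal negative charge. The methyl group on the other carbon beside the nitrogen takes no part. At the saddle point the reacting atoms C8, H8 and N9 form a ring of three atoms.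

What does this shift cost, and how does the product lie against the reactant? A convention comes before any energy: barriers are counted from the minimum at the reactant end of the path; unless something else is named they are given in electronic energy, in the gas phase, at B3LYP-D3(BJ)/def2-SVP. The geometry's own level gives a 92.1 kcal/mol barrier in electronic energy above the minimum at the reactant end of the path at B3LYP-D3(BJ)/def2-SVP in the gas phase. All structures keep the shape that this optimisation gave them.

What do the other levels give for the barrier? Taking away the dispersion term, the calculation gives a 92.4 kcal/mol barrier in electronic energy above the minimum at the reactant end of the path at B3LYP/def2-SVP//B3LYP-D3(BJ)/def2-SVP in the gas phase. The next functional, with its own basis set, gives a 90.1 kcal/mol barrier in electronic energy above the minimum at the reactant end of the path at M06-2X/def2-TZVP//B3LYP-D3(BJ)/def2-SVP in the gas phase. The third gives an 89.0 kcal/mol barrier in electronic energy above the minimum at the reactant end of the path at ωB97M-V/def2-TZVP//B3LYP-D3(BJ)/def2-SVP in the gas phase.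

Now the reaction energies, starting again from the geometry's own level, where the calculation gives a reaction energy of 81.1 kcal/mol in electronic energy between the minima at the two ends of the path at B3LYP-D3(BJ)/def2-SVP in the gas phase. The same functional taken alone gives a reaction energy of 81.6 kcal/mol in electronic energy between the minima at the two ends of the path at B3LYP/def2-SVP//B3LYP-D3(BJ)/def2-SVP in the gas phase. Next comes a reaction energy of 78.2 kcal/mol in electronic energy between the minima at the two ends of the path at M06-2X/def2-TZVP//B3LYP-D3(BJ)/def2-SVP in the gas phase. The remaining level gives a reaction energy of 76.5 kcal/mol in electronic energy between the minima at the two ends of the path at ωB97M-V/def2-TZVP//B3LYP-D3(BJ)/def2-SVP in the gas phase.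

How does each barrier stand against that of the geometry's own level? According to the calculation, going from B3LYP-D3(BJ)/def2-SVP to B3LYP/def2-SVP//B3LYP-D3(BJ)/def2-SVP, in electronic energy in the gas phase, moves the barrier, counted from the minimum at the reactant end of the path, by 0.3 kcal/mol, which counts as about the same. For the second level, going from B3LYP-D3(BJ)/def2-SVP to M06-2X/def2-TZVP//B3LYP-D3(BJ)/def2-SVP, in electronic energy in the gas phase, lowers the barrier, counted from the minimum at the reactant end of the path, by 2.0 kcal/mol. For the third, going from B3LYP-D3(BJ)/def2-SVP to ωB97M-V/def2-TZVP//B3LYP-D3(BJ)/def2-SVP, in electronic energy in the gas phase, lowers the barrier, counted from the minimum at the reactant end of the path, by 3.1 kcal/mol.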